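I start from the bonds in `C[C:6]#[C:5]C.Clc1cccc([S:4][OH:2])c1>>C/[CH:6]=[C:5](\C)[S@@:4](c1cccc(Cl)c1)=[O:2]`. C6-H2 forms. C5-S4 forms. O2-H2 breaks. H2 moves from O2 to C6. S4 binds C5. C5 and C6 each carry a methyl group. The aryl ring stays on S4 and keeps its chlorine in the meta position.

As drawn, from left to right, this step is a syn addition of a sulfenic acid to an alkyne over five centres, giving the vinyl sulfoxide.

I have one saddle point to place. How high does it stand? Which number do I call the barrier? What happens to that number each time I change the kind of energy, and which way does it go?

I fix my convention now: energies are given in electronic energy at ωB97M-V/def2-TZVP//B3LYP-D3(BJ)/def2-SVP in the gas phase and a barrier is counted from the separated molecules, unless something else is named. The calculation places the step at a barrier of 16.0 kcal/mol above the separated molecules, in electronic energy at ωB97M-V/def2-TZVP//B3LYP-D3(BJ)/def2-SVP in the gas phase.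

I go on one kind of energy at a time. Zero-point vibration comes in next. I write down a barrier of 14.5 kcal/mol above the separated molecules, in electronic energy with zero-point energy at ωB97M-V/def2-TZVP//B3LYP-D3(BJ)/def2-SVP in the gas phase. Thermal terms join it now. I note a barrier of 13.8 kcal/mol above the separated molecules, in enthalpy at ωB97M-V/def2-TZVP//B3LYP-D3(BJ)/def2-SVP in the gas phase.

The free energy of activation is the difference in free energy between the saddle point and the reactants in their chosen standard state.

I take the gas standard state to begin with. The step comes to a barrier of 27.0 kcal/mol above the separated molecules, in free energy (harmonic, 1 atm) at ωB97M-V/def2-TZVP//B3LYP-D3(BJ)/def2-SVP in the gas phase. I swap the treatment of the low modes and commit to a barrier of 27.2 kcal/mol above the separated molecules, in free energy (low modes after Grimme, 1 atm) at ωB97M-V/def2-TZVP//B3LYP-D3(BJ)/def2-SVP in the gas phase.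

One change remains, the standard state, and I make it for each treatment of the low modes. With plain harmonic modes I record a barrier of 25.1 kcal/mol above the separated molecules, in free energy (harmonic, 1 M) at ωB97M-V/def2-TZVP//B3LYP-D3(BJ)/def2-SVP in the gas phase. With the other treatment I record a barrier of 25.3 kcal/mol above the separated molecules, in free energy (low modes after Grimme, 1 M) at ωB97M-V/def2-TZVP//B3LYP-D3(BJ)/def2-SVP in the gas phase.

Now I look at where the step leads. The path has a reaction energy of -17.5 kcal/mol between the minima at the two ends of the path, in electronic energy at ωB97M-V/def2-TZVP//B3LYP-D3(BJ)/def2-SVP in the gas phase. It also has a reaction energy of -9.4 kcal/mol between the minima at the two ends of the path, in electronic energy at B3LYP-D3(BJ)/def2-SVP in the gas phase.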